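What the forecaster had in this case can be stated exactly: the structures, the bonds that change, the level, the medium and the question asked. It had no number of the calculation, neither an energy nor a length nor a bond order, and whatever it concluded about the transition state it concluded from the drawings alone.

The step as drawn is `C=CC[N:6]=[N+:8]=[N-:2].C[C:7](C=O)=[CH2:3]>>C=CC[N:6]1[N:8]=[N:2][C@:7](C)(C=O)[CH2:3]1`. As drawn, from left to right, this step is a 1,3-dipolar cycloaddition of an azide to an alkene. Partner A is `C=CC[N:6]=[N+:8]=[N-:2]`, which bears N2, N6 and N8, and partner B is `[CH2:3]=[C:7](C)C=O`, which bears C3 and C7. Read from the drawing, partner A is a chain of three nitrogens in which N6 carries the allyl group, N8 stands in the middle and N2 is the free end. In partner B, C3 is the methylene end of the carbon-carbon double bond, while C7 carries a methyl group and the aldehyde group. Two bonds form, N6-C3 and N2-C7, and a five-membered ring results that holds N6, N8, N2, C7 and C3. As drawn, C3-C7 drops to a single bond and N6-N8 drops to a single bond. C7 has four neighbours in the product, none of them hydrogen.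

The forecaster reasoned that partner B would be an electron-poor alkene and that the main interaction would be donation from partner A into the empty orbital of the conjugated system. It expected that orbital to have its largest lobe on C3, and it pictured N6 reaching for that bare methylene end. The forecaster judged C7 to be the less electrophilic carbon, and it argued that a bond there would have to form at a carbon already carrying two groups. The forecaster concluded that N6-C3 should be the shorter of the two forming bonds at the transition state, and that N2-C7 should be the longer.

On the barrier, the forecaster reasoned that the electronic cost would come from bending the linear azide and pyramidalising the alkene carbons. It expected the aldehyde group to help by lowering the empty orbital of the alkene, and it expected the methyl group on C7 to add some cost. The forecaster inferred a single figure for the barrier from these terms. The forecaster pictured both new bonds as partly formed and both fragments as only partly distorted, and it concluded that the transition state should be central between reactants and product.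

In the computed profile, along the path the bonds change in one stage. For the energies that come next, unless the sentence names something else, read every energy as electronic energy at ωB97M-V/def2-TZVP on geometries from B3LYP-D3(BJ)/def2-SVP in the gas phase and every barrier as measured from the separated molecules. The calculation gives a barrier of 17.7 kcal/mol in electronic energy above the separated molecules at ωB97M-V/def2-TZVP//B3LYP-D3(BJ)/def2-SVP in the gas phase. The blind forecast of 18.0 kcal/mol for the barrier in electronic energy above the separated molecules at ωB97M-V/def2-TZVP//B3LYP-D3(BJ)/def2-SVP in the gas phase came out 0.3 kcal/mol too high, which counts as a hit. For the step as a whole, the computed value is a -27.7 kcal/mol reaction energy in electronic energy between the separate, relaxed molecules of the two sides at ωB97M-V/def2-TZVP//B3LYP-D3(BJ)/def2-SVP in the gas phase.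

The geometry of the saddle point comes next. The optimised structure has N6-C3 at 2.02 Å at the transition state. The forecast of 2.10 Å for N6-C3 came out 0.08 Å too long, which counts as a hit. The other new bond stands as N2-C7 at 2.34 Å. The forecast of 2.40 Å for N2-C7 came out 0.06 Å too long, which counts as a hit. For scale, the finished ring has N6-C3 at 1.46 Å at the product end of the path and N2-C7 at 1.51 Å.

As for the frontier orbitals, the gap from the HOMO of partner A to the LUMO of partner B at B3LYP-D3(BJ)/def2-SVP, 5.3 eV, is smaller than the gap from the HOMO of partner B to the LUMO of partner A at B3LYP-D3(BJ)/def2-SVP, 6.3 eV. For the electron distribution at the saddle point, by bond order is meant the Wiberg bond order in the IAO basis, by charge the IAO charge, at B3LYP-D3(BJ)/def2-SVP. Between the partners, partner A has given up 0.05 e of charge at the transition state, and partner B has taken up 0.05 e of charge at the transition state.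

The two forming bonds appear in the calculation with N6-C3 with a bond order of 0.40 at the transition state and N2-C7 with a bond order of 0.25. Among the bonds already present in the partners, the same structure has N6-N8 with a bond order of 1.42, C3-C7 with a bond order of 1.46 and N8-N2 with a bond order of 2.14. N6-C3 has covered 41% of the way to its product bond order, and N2-C7 has covered 27% of the way to its product bond order. On average the two forming bonds stand at 34% of their change in bond order, with a synchronicity of 0.79 at the transition state. On where the saddle point stands along the path, the blind forecast that the transition state would be central does not hold: the transition state is early.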